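The bonds to look at in `F[B-:2](F)([CH2:6][CH:8]=[CH2:4])[N+:5](Cc1cccnc1)=[CH2:1]>>F[B:2](F)[N:5](Cc1cccnc1)[CH2:1][CH2:4][CH:8]=[CH2:6]` are C4-C1, which has to be made, and C6-B2, which has to be broken. The step drawn here, read from left to right, is a transfer of the allyl group from boron to the imine carbon within the adduct of an allylborane with an imine, over a ring of six, giving an aminoborane.

The reactant is a single molecule with a formal negative charge on boron and a formal positive charge on nitrogen, and these two atoms, B2 and N5, are bonded to each other. B2 carries two fluorines and the allyl group, which it holds through the methylene carbon C6. From C6 the allyl chain runs to C8, which bears one hydrogen, and on to the terminal methylene C4, with the double bond drawn between C8 and C4. Besides boron, N5 carries two carbons. One is the imine carbon C1, a methylene joined to N5 by a double bond. The other is a methylene that links N5 to a pyridine ring, meta to the ring nitrogen.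

In the same step C4-C8 drops to a single bond, C8-C6 rises to a double bond and N5-C1 drops to a single bond. In the calculation, C1, N5, B2, C6, C8 and C4 form a ring at the saddle point, in the chair shape. The product, `[CH2:6]=[CH:8][CH2:4][CH2:1][N:5](Cc1cccnc1)[B:2](F)F`, carries no formal charges. Its new C4-C1 bond gives N5 a four-carbon chain that ends in a terminal alkene, and B2 now bears just N5 and its two fluorines.

Measured from the reactant at its lowest located minimum, the two barriers share one level, B3LYP-D3(BJ)/def2-SVP, which also gave geometries and harmonic frequencies; the gas counts as ideal, 1 atm, 298.15 K; in this class one molecule passes through the saddle point. To the electronic barrier are added the changes in zero-point energy and thermal enthalpy and the entropy term, which is minus the temperature times the change in entropy. In free energy the barrier of this step reads 7.4 kcal/mol, in electronic energy 5.5 kcal/mol: they differ by the correction, +1.9 kcal/mol. Among 192 steps of this class the correction runs from +1.0 kcal/mol to +2.4 kcal/mol in four cases of five, with +1.6 kcal/mol as its median; the step told here lies inside that range. On a further step of the class add 1.6 kcal/mol to the electronic barrier and keep a margin of 0.8 kcal/mol: that held in at least four of five counted steps. Applied here the rule yields 7.1 kcal/mol, the calculation 7.4 kcal/mol; that leaves 0.3 kcal/mol, which is inside the margin.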